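On seeing `CCCC(CC[CH:6]=[O:9])(CCC)[N+](=O)[O-].C1[CH:3]=[C:11]([N:4]2CCC[C@H]2[C:7]([OH:2])=O)CCO1>>O1CC/[C:11](=[N+:4]2/CCC[C@H]2[C:7]([O-:2])=O)[C@@H:3](C1)[C@@H:6](CCC(CCC)(CCC)[N+]([O-])=O)[OH:9]`, the forecaster reasoned that the enamine carbon C3 should attack the aldehyde carbon C6 while the acid should pass H2 from O2 to O9. What happens here is an addition of a proline enamine to an aldehyde. As drawn, C6-C3 and O9-H2 form and H2-O2 breaks. C6-O9 and C11-C3 each drop to a single bond, and N4-C11 turns into a double bond. In the product N4 carries a formal positive charge and O2 a formal negative one.

The forecaster argued that charge separation should be costly in the gas phase. It reasoned that a bare alkoxide and iminium pair would otherwise appear at the saddle point, so the proton should move along with the formation of C6-C3. The forecaster expected H2 to lie between O2 and O9 and somewhat nearer to O9 because the forming alkoxide should be much more basic than the carboxylate. It also expected a short, strong contact to stop the transfer short of completion.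

The forecaster judged the aldehyde to be a simple aliphatic one with only slight inductive help from the distant nitro-bearing carbon. It thought the nearby ring oxygen would slightly weaken C3 as a nucleophile. The forecaster argued that the ring substituent at C3 should also impede attack somewhat. The forecaster concluded that the transition state should be fairly late, with a C6-C3 distance shorter than an early approach would give.

For the barrier, the forecaster expected the aldehyde to be bound to the acid beforehand, with a small entropy loss as a result. The forecaster reasoned that the barrier should be mainly the electronic cost of pyramidalizing C6 and C3 and of separating charge, partly offset by the proton transfer.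

The origin of energies and geometries is OrbMol v2, a neural network potential. Throughout, the scale is gas-phase free energy (1 atm, 298 K, low modes treated after Grimme), from the complex of the two partners. For the step as drawn, the computation shows a 17.3 kcal/mol barrier; the blind guess of 14.0 kcal/mol for the barrier came out 3.3 kcal/mol too low. Next to that barrier stands a 6.1 kcal/mol reaction energy from one end of the path to the other. The barrier starts from a single conformer and arrangement of the partners, and a lower one may exist.

GFN2-xTB yielded the Wiberg bond orders. Between the two reacting carbons, the optimised structure has C6-C3 measuring 1.91 Å in the transition state; the forecast of 1.88 Å for C6-C3 lay 0.03 Å too short. The same saddle point has C6-C3 with a bond order of 0.51, and the product has C6-C3 of length 1.57 Å in the path's last minimum. The enamine unit shows C11-C3 with a bond order of 1.27 in the transition state and N4-C11 with a bond order of 1.42. The aldehyde and acid groups show C6-O9 with a bond order of 1.36 and O2-C7 with a bond order of 1.27.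

At the oxygen that receives the proton, the saddle point has O9-H2 measuring 1.40 Å at the saddle and O9-H2 with a bond order of 0.23. The product shows O9-H2 measuring 0.99 Å at the product end of the path. The bond that breaks carries H2-O2 with a bond order of 0.60 at the saddle. In the reactant the acid shows H2-O2 at 0.98 Å at the path's start. The saddle point has an H2-O2 separation of 1.08 Å in the transition state; the guess of 1.25 Å for H2-O2 turned out 0.17 Å too long. The guess that H2 would lie nearer to O9 did not hold, as it is still nearer to O2 at the saddle. The potential was fitted to ωB97M-V/def2-TZVPD. One shift fitted to DFT on steps of this kind lowered the energy of the saddle point by three tenths of a kcal/mol.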